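What does the transition state of `C[C:4](C)=[S+:1][O-:5].COC[C:2](C(=O)OC)=[CH2:7]>>COC[C@@:2]1(C(=O)OC)[C:4](C)(C)[S:1][O:5][CH2:7]1` look like, and how high is its barrier?

With only these structures in hand, the forecaster thought at once that the two new bonds should be far from equal. Let us read the drawing before we follow that thought. The step drawn here, read from left to right, is a 1,3-dipolar cycloaddition of a sulfine (a thiocarbonyl oxide) to an alkene. Partner A is `C[C:4](C)=[S+:1][O-:5]`, which bears S1, C4 and O5, and partner B is `[CH2:7]=[C:2](COC)C(=O)OC`, which bears C2 and C7. C4 carries two methyl groups, and C2 carries the ester group and the methoxymethyl group. C7 is a methylene end, and O5 is bonded to S1. C4-C2 forms and O5-C7 forms, so a ring of five atoms closes through C4, C2, C7, O5 and S1. Along the way C4-S1 drops to a single bond, and C2-C7 drops to a single bond as well.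

Now back to that first thought. The forecaster reasoned that C4-C2 would join two heavily substituted carbons. It expected those centres to repel each other and that bond to stay long at the transition state. The forecaster argued that O5-C7 would join a small oxygen rich in electrons to an open methylene carbon with the larger empty-orbital coefficient. It expected that bond to be considerably shorter. The forecaster thought that the ester group should speed the attack and that the repulsion around C4-C2 should add cost to the barrier. It judged that one figure should balance the electronic help against that cost. The forecaster concluded that the transition state would be central, with one bond partly formed and the other barely begun.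

Now for the calculation, starting with the bond between the two substituted carbons. The optimised structure has C4-C2 measuring 2.49 Å at the transition state. The forecast of 2.60 Å for C4-C2 came out 0.11 Å too long, which counts as a hit. On the oxygen side, the same structure has O5-C7 measuring 1.92 Å. The forecast of 2.05 Å for O5-C7 came out 0.13 Å too long, which counts as a hit. For comparison, the finished ring has C4-C2 measuring 1.59 Å at the product end of the path and O5-C7 measuring 1.43 Å.

Next comes the energy of the climb. Barriers are counted from the separated molecules; unless something else is named they are given in electronic energy, in the gas phase, at M06-2X/def2-TZVP//B3LYP-D3(BJ)/def2-SVP. For this step the calculation gives a barrier of 19.5 kcal/mol in electronic energy above the separated molecules at M06-2X/def2-TZVP//B3LYP-D3(BJ)/def2-SVP in the gas phase. The blind forecast of 20.0 kcal/mol for the barrier in electronic energy above the separated molecules at M06-2X/def2-TZVP//B3LYP-D3(BJ)/def2-SVP in the gas phase came out 0.5 kcal/mol too high, which counts as a hit. The step as a whole comes with a reaction energy of -28.4 kcal/mol in electronic energy between the separate, relaxed molecules of the two sides at M06-2X/def2-TZVP//B3LYP-D3(BJ)/def2-SVP in the gas phase.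

Let us turn to the electrons at the saddle point. The bond orders are of Wiberg's kind, in the IAO basis and the charges are IAO charges, at B3LYP-D3(BJ)/def2-SVP. Partner A has given up 0.06 e of charge at the transition state, and partner B has taken up 0.06 e of charge at the transition state. Among the frontier orbitals, the gap from the HOMO of partner A to the LUMO of partner B at B3LYP-D3(BJ)/def2-SVP, 5.0 eV, is smaller than the gap from the HOMO of partner B to the LUMO of partner A at B3LYP-D3(BJ)/def2-SVP, 5.4 eV. Atom by atom, the path starts with O5 with a charge of -0.80 e at the reactant end of the path, and the saddle point has O5 with a charge of -0.65 e at the transition state. For the methylene end, the path starts with C7 with a charge of -0.24 e at the reactant end of the path, and the saddle point has C7 with a charge of -0.13 e at the transition state.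

As for the bonds themselves, the saddle point has a bond order of 0.26 for C4-C2 and a bond order of 0.47 for O5-C7. The bonds already present in the partners show a bond order of 1.32 for C4-S1, a bond order of 1.38 for C2-C7 and a bond order of 1.07 for S1-O5.

How far have the two new bonds come? C4-C2 has covered 28% of the way to its product bond order, and O5-C7 has covered 48% of the way to its product bond order. On average the two forming bonds stand at 38% of their change in bond order, with a synchronicity of 0.74 at the transition state. Along the path the bonds change in one stage.

That brings us to where the saddle point stands on the path. The blind forecast that the transition state would be central does not hold: this is an early transition state.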